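Question: for the step `C[C@@H:8]1[CH:5]=[C:9](c2ccccn2)[CH2:3][C:4](=O)[O:1]1>>C/[CH:8]=[CH:5]\[C:9](c1ccccn1)=[CH2:3].O=[C:4]=[O:1]`, how far along its path does the saddle point lie, and where does that place the step among its like?

C3-C4 and C8-O1 break, and what has to be made is double bonds between atoms that stay joined: C3-C9 rises to a double bond, C5-C8 rises to a double bond, and O1-C4 rises to a double bond, while C9-C5 drops to a single bond.

The step drawn here, read from left to right, is a retro-hetero-Diels-Alder loss of carbon dioxide from a 3,6-dihydro-2-pyranone to a diene.

The reactant is a cyclic ester with a six-membered ring of one oxygen and five carbons. The ring oxygen O1 is bonded to the carbonyl carbon C4 and to C8. Going round the ring from C4, one meets the methylene carbon C3, then C9, then C5, then C8, and so comes back to O1. C9 and C5 carry the one carbon-carbon double bond of the ring.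

The groups on these atoms can be read off the drawing. C3 carries two hydrogens. C4 carries the carbonyl oxygen, which stands outside the ring. C5 carries one hydrogen. C9 carries a pyridine ring, joined through the carbon next to the pyridine nitrogen, which puts that nitrogen two bonds from C9. C8 carries one hydrogen and a methyl group, and it is the one stereocentre of the reactant.

Two molecules come out of the ring. Carbon dioxide takes C4 with its two oxygens, O1 among them. The other product holds C3, C9, C5 and C8 in one chain of four carbons: a diene with its double bonds at C3-C9 and C5-C8, joined through the single bond C9-C5. C3 is an unsubstituted methylene end of the diene. The pyridine ring stays on C9, an inner carbon of the chain, and the methyl group stays on C8, the outer carbon at the other end. The double bond at C5-C8 is drawn cis, with the methyl group on C8 and the carbon C9 on C5 on the same side, and C8 is no longer a stereocentre in the product. The pyridine ring is drawn alike on both sides.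

Of the two bonds that break, C3-C4 joins carbon to carbon and C8-O1 joins carbon to oxygen. How far have these two bonds come at the saddle point?

At B3LYP-D3(BJ)/def2-SVP in the gas phase: electronic energies, counted from the minimum at the reactant end of the path; a bond's progress is the share made of its change in Wiberg bond order between the path's two ends. 42.0 kcal/mol up to the saddle point, +4.2 kcal/mol from end to end of the path. The saddle point has C3-C4 at 1.72 Å (bond order 0.67) and C8-O1 at 2.30 Å (bond order 0.22). 53%: so far, on the mean, the two breaking bonds have come at the saddle point; over 494 steps of the class, computed alike, the median is 53%, and the middle eight tenths run from 50% to 56%: this step lies inside that span. Cut in two at their median reaction energy, -0.4 kcal/mol, these steps stand so: the half with the lower reaction energies has its saddle points at a median of 53%, the other half at 54%: within a point of each other: in this class the two halves do not part; this step is of the half with the higher reaction energies. Three classes, computed alike and ordered by their median reaction energies, each with that median and, behind it, the median of how far the bonds have come at its saddle points: 69 steps of the kind a 1,3-dipolar cycloaddition of a nitrile oxide to a nitrile: -52.6 kcal/mol, 21%; 44 steps of the kind an uncatalysed four-centre hydrosilylation of carbon dioxide: -12.1 kcal/mol, 49%; this step's own class, 494 steps: -0.4 kcal/mol, 53%. Over the steps of this step's class the bond in C3-C4's place is the further along at the saddle point in 0 of every 100, the one in C8-O1's place in 100; in 0 the two are level or no call can be made; in this step C8-O1 is the further along. Within 3 points of the median of this step's class: there lie eight of ten or more of its steps, and so much a next step of the class has to allow for.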